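`C[C:5]1=[C:4](C)[C@H:3](c2ccoc2)[C:2]1=O`

Which bonds have to be made and broken among C2, C3, C4 and C5 in `C[C:5]1=[C:4](C)[C@H:3](c2ccoc2)[C:2]1=O>>C[C:5](/[C:4](C)=[CH:3]/c1ccoc1)=[C:2]=O`?

As drawn, from left to right, this step is an electrocyclic ring opening of a cyclobutenone to a vinylketene.

As drawn, C2-C3 is the one bond that breaks, and every other change lies in the order of bonds already present.

What does the reactant look like at these atoms? `C[C:5]1=[C:4](C)[C@H:3](c2ccoc2)[C:2]1=O` holds a four-membered ring of carbon atoms, joined in the order C2, C3, C4, C5, with C5 and C4 doubly bonded. C2 is the carbonyl carbon of the ring. C3 bears one hydrogen and a furan ring, and it is the stereocentre. C4 and C5 each bear a methyl group.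

What is new in the product? In `C[C:5](=[C:2]=O)/[C:4](C)=[CH:3]/c1ccoc1` the four-membered ring has opened. C2-C5 rises to a double bond, and C2 now carries two double bonds, one to C5 and one to oxygen. C4-C3 rises to a double bond, drawn with C5 and the furan ring trans across it. C5-C4 drops to a single bond.

Geometries from B3LYP-D3(BJ)/def2-SVP; on them electronic energies in the gas phase, barriers from the minimum at the reactant end of the path. From B3LYP-D3(BJ)/def2-SVP to B3LYP-D3(BJ)/def2-TZVP this step's barrier goes from 23.0 kcal/mol to 21.7 kcal/mol: by -1.3 kcal/mol. Over 96 steps of the class, computed alike, that change has a median of -1.4 kcal/mol; its middle eight tenths run from -1.9 kcal/mol to -1.1 kcal/mol: this step lies inside that span. Take the barrier at B3LYP-D3(BJ)/def2-SVP of a next step computed alike and add the median of its class; the barrier at B3LYP-D3(BJ)/def2-TZVP should lie within 0.5 kcal/mol of that: it held in eight of ten or more of these steps. Left as it stands, this step's 23.0 kcal/mol at B3LYP-D3(BJ)/def2-SVP lies 1.3 kcal/mol from its barrier at B3LYP-D3(BJ)/def2-TZVP; with the median added the sum reads 21.6 kcal/mol and misses by 0.1 kcal/mol: within the allowance. This step is itself among the 96 steps counted.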